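Which bonds change in the step `C[C:8](=[CH2:2])[CH2:6][S@@:7](C)=[N:9]C(=O)c1ccc(Br)cc1>>C[C:8]([CH2:2][N:9](C(=O)c1ccc(Br)cc1)[S:7]C)=[CH2:6]`, what sits at its reacting atoms, and what does the calculation give for it? The bond C2-N9 has to be made and the bond C6-S7 has to be broken. As drawn, from left to right, this step is a [2,3] rearrangement of an allyl sulfilimine to an N-allyl sulfenamide.

The reactant `[CH2:2]=[C:8](C)[CH2:6][S@@:7](C)=[N:9]C(=O)c1ccc(Br)cc1` is the sulfilimine. Its sulfur, S7, carries three partners: a methyl group, the methylene carbon C6, and N9, to which it is drawn with a double bond. The drawing fixes a configuration at S7. N9 has one further partner, the carbonyl carbon of a para-bromobenzoyl group. C6 is bonded to C8, which also bears a methyl group and is drawn with a double bond to the methylene end C2. Read along the reacting atoms, the reactant is the chain C2, C8, C6, S7, N9, with the alkene at the C2 end and the sulfur-nitrogen double bond at the N9 end.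

The product `[CH2:6]=[C:8](C)[CH2:2][N:9]([S:7]C)C(=O)c1ccc(Br)cc1` is the sulfenamide. Its nitrogen, N9, carries three single bonds: to C2, to S7 and to the carbonyl carbon of the acyl group. S7 has two partners here, N9 and its methyl group, and the link between S7 and N9 is drawn single. The drawing of the product gives S7 no configuration. C2-C8 drops to a single bond and C8-C6 rises to a double bond. C6 is the methylene end of the product's alkene, and C2 is a methylene carbon bonded to N9. Read along the same atoms, the product is the chain C6, C8, C2, N9, S7.

Reaction energies are differences between the reactant and the product, each at its lowest located minimum; one set of geometries, optimised at B3LYP-D3(BJ)/def2-SVP, serves both levels; the energies are electronic, in the gas phase. The reaction energy of this step is -22.4 kcal/mol at B3LYP-D3(BJ)/def2-SVP, -14.3 kcal/mol at B3LYP-D3(BJ)/def2-TZVP, a shift of +8.1 kcal/mol. For this class (70 counted steps), the shift has a median of +8.7 kcal/mol, eight of ten from +7.9 kcal/mol to +9.6 kcal/mol; this step is among those counted and lies inside that span. For a further step of this class, the class's rule gives that step's reaction energy at B3LYP-D3(BJ)/def2-TZVP as the one at B3LYP-D3(BJ)/def2-SVP plus 8.7 kcal/mol, allowing 0.9 kcal/mol, that span's farthest reach from its median; what the margin covers is the shift's spread among the counted steps, not the error of either level. This step by the rule: -22.4 kcal/mol plus 8.7 kcal/mol comes to -13.7 kcal/mol; at B3LYP-D3(BJ)/def2-TZVP the calculation gives -14.3 kcal/mol, a gap of 0.6 kcal/mol, inside the margin; the rule aside, 8.1 kcal/mol separates the value at B3LYP-D3(BJ)/def2-SVP from the value at B3LYP-D3(BJ)/def2-TZVP.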